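`O=[C:9]1[CH2:6][CH:2]=[C:5](C2CC2)[CH2:7][O:1]1`

A cyclopropyl group sits on C5, and that carbon is one end of the ring double bond C2-C5. The other ring neighbour of C5 is C7, a methylene carbon that carries the ring oxygen O1. C2 bears one hydrogen and is joined to the methylene carbon C6, and C6 is bonded to the carbonyl carbon C9. C9 holds the exocyclic carbonyl oxygen and closes the ring through O1. Apart from hydrogen, neither C6 nor C7 has a substituent. Read as a whole, the reactant `O=C1CC=C(C2CC2)CO1` is a cyclic ester: a six-membered ring of five carbons and one oxygen, with one carbon-carbon double bond inside it. The three-membered carbocycle is a substituent on this ring, and none of its own bonds changes as drawn.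

In the reaction, `O=[C:9]1[CH2:6][CH:2]=[C:5](C2CC2)[CH2:7][O:1]1>>O=[C:9]=[O:1].C1CC1[C:5]([CH:2]=[CH2:6])=[CH2:7]`, the ring opens at two places: C6-C9 breaks and C7-O1 breaks, in the same step. C9 and O1 leave with the carbonyl oxygen as carbon dioxide, `O=[C:9]=[O:1]`, in which O1-C9 rises to a double bond. The remaining ring carbons stay bonded as the chain C6, C2, C5, C7 and make up the diene `[CH2:6]=[CH:2][C:5](=[CH2:7])C1CC1`. In this chain, C6-C2 rises to a double bond, C5-C7 rises to a double bond, and C2-C5 drops to a single bond. The cyclopropyl group stays on C5, which is now an inner carbon of the diene, and C2 is the other inner carbon, still with its hydrogen. C6 and C7 become the two methylene ends. The diene carries no substituent other than the cyclopropyl group, and as drawn no hydrogen moves from one atom to another.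

For this reaction's class there is a card, counted over 34 reactions that we computed ourselves; as drawn, each is a retro-hetero-Diels-Alder loss of carbon dioxide from a 3,6-dihydro-2-pyranone to a diene, and each has a path that joins its two ends; all of them start from a 3,6-dihydro-2-pyranone with a group at position 5. At ωB97M-V/def2-TZVP//B3LYP-D3(BJ)/def2-SVP in the gas phase, all energies are electronic; a barrier counts from the minimum at the reactant end of the path. Eight of ten barriers of the card lie between 44.6 kcal/mol and 47.2 kcal/mol; the median is 46.3 kcal/mol. The card's test on itself: each member is left out in turn and given the median of the others; the mean absolute error is 0.8 kcal/mol, and 85% of the estimates lie within two kcal/mol. For this reaction the estimate, the median of the other members, is 46.3 kcal/mol. The calculation gives a barrier of 46.9 kcal/mol. That lies inside the span of the card's middle eight tenths. The estimate came out 0.6 kcal/mol too low, a miss about as large as the card's mean error of 0.8 kcal/mol. At the saddle point, for C6-C9 eight of ten of the card's reactions have 1.77 Å to 1.82 Å, the card estimates 1.79 Å, and the calculation gives 1.78 Å; for C7-O1 eight of ten of the card's reactions have 2.13 Å to 2.18 Å, the card estimates 2.16 Å, and the calculation gives 2.18 Å. By how far its bonds have changed, this is a central transition state.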